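The question is how high the barrier of the step `N[C:2]1=[CH:8][CH2:4][C:7]1=O>>N[C:2](=[C:7]=O)[CH:8]=[CH2:4]` stands and where this step lies in its class. On the reactant side an amino group sits on C2, and the carbonyl carbon C7 stands right next to it. C2 carries the nitrogen and is bonded to both C7 and C8. C8 bears one hydrogen, C4 is a methylene carbon with two hydrogens, and C7 bears the carbonyl oxygen and no hydrogen. The reactant is an aminocyclobutenone: one ring of four carbons, closed in the order C2, C8, C4, C7, with a double bond between C2 and C8 and the ketone at C7. By its class are meant the steps of two public data sets, computed anew, that share its pattern of bonds formed, broken and changed in order between the same elements.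

The step opens that ring. One bond breaks and none forms: C4-C7, the single bond between the methylene carbon and the carbonyl carbon, is lost. The three other changes are changes of order along the carbon chain that remains. C4-C8 rises to a double bond. C2-C8 drops to a single bond. C7-C2 rises to a double bond. The amino group stays on C2 and the oxygen stays on C7 in the same step. At the saddle point the reacting atoms C2, C8, C4 and C7 form a ring of four atoms. The product is an open-chain ketene: C7 now bears a double bond to C2 and a double bond to oxygen, C2 bears the amino group and a vinyl group, and C4 is the terminal methylene carbon of that vinyl group. Gas phase, electronic energies, barriers from the minimum at the reactant end of the path; the geometries come from B3LYP-D3(BJ)/def2-SVP. At M06-2X/def2-TZVP this step's barrier is 33.0 kcal/mol, at ωB97M-V/def2-TZVP 33.2 kcal/mol: a move by +0.2 kcal/mol. That move has a median of +0.7 kcal/mol in its class (40 steps computed alike) and runs from 0.0 kcal/mol to +1.0 kcal/mol in eight of ten: this step lies inside that span. In eight of ten or more of these steps the class's median, added to the barrier at M06-2X/def2-TZVP, gave the barrier at ωB97M-V/def2-TZVP to within 0.7 kcal/mol: on a next step of the class computed alike allow for that much. For this step the sum is 33.7 kcal/mol and the barrier at ωB97M-V/def2-TZVP 33.2 kcal/mol: 0.5 kcal/mol apart, within the allowance; taken as it is, the barrier at M06-2X/def2-TZVP misses that at ωB97M-V/def2-TZVP by 0.2 kcal/mol; this step is one of the 40 steps counted.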